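`C[NH:5][CH2:9][C:8](N)=[O:2].C[OH:6]`

We start with the ring of six reacting atoms at the saddle point: C8, N5, C9, O6, H6 and O2. Let us put the whole step on the board: `C[NH:5][CH2:9][C:8](N)=[O:2].C[OH:6]>>C[O:6][CH2:9][C:8](N)([OH:2])[NH:5]C`. In `C[NH:5][CH2:9][C:8](N)=[O:2]`, N5 is bonded to the methylene carbon C9, and C9 is bonded to the carbonyl carbon C8. The partner is `C[OH:6]`, with H6 on O6. Going round those six atoms, three bonds form: C8-N5, C9-O6 and O2-H6. Two bonds break: C9-N5 and O6-H6. C8-O2 drops to a single bond. In the product, C8 carries N5, O2, C9 and the amino group, and C9 carries O6.

We optimise the saddle point and the minima on both sides at B3LYP-D3(BJ)/def2-SVP. Every other level on our board is a single point on those geometries. How high does this saddle point stand? And how far does that number differ from level to level?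

Barriers are counted from the separated molecules; unless something else is named they are given in electronic energy, in the gas phase, at B3LYP-D3(BJ)/def2-SVP. The calculation finds a barrier of 62.4 kcal/mol in electronic energy above the separated molecules at B3LYP-D3(BJ)/def2-SVP in the gas phase. Next we leave out the dispersion term and keep the basis set, and the single points give a barrier of 66.8 kcal/mol in electronic energy above the separated molecules at B3LYP/def2-SVP//B3LYP-D3(BJ)/def2-SVP in the gas phase. What does that term amount to here? At B3LYP-D3(BJ)/def2-SVP, in electronic energy, the D3(BJ) dispersion term lowers the barrier, counted from the separated molecules, by 4.4 kcal/mol. Now we change both functional and basis set, and the last single points on the board give a barrier of 67.6 kcal/mol in electronic energy above the separated molecules at ωB97M-V/def2-TZVP//B3LYP-D3(BJ)/def2-SVP in the gas phase. We write the shift against the level of the geometries beside it: in electronic energy in the gas phase, the change from B3LYP-D3(BJ)/def2-SVP to ωB97M-V/def2-TZVP//B3LYP-D3(BJ)/def2-SVP raises the barrier, counted from the separated molecules, by 5.3 kcal/mol.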